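Both reactants, `CCC1=CCOC1` and `Clc1ccccc1C1=CCOC1`, are five-membered rings with one oxygen atom and one double bond, and each gives a furan and dihydrogen. The ethyl reaction is `CC[C:5]1=[CH:7][CH2:9]O[CH2:4]1>>CC[c:5]1[cH:7][cH:9]o[cH:4]1.[H][H]`, and the 2-chlorophenyl reaction differs from it at one position, the group on C5. C9 and C4 flank the oxygen, and each carries a hydrogen that leaves: H9 on C9 and H4 on C4. H9-H4 forms in the same step in which H9-C9 and C4-H4 break. The varied group stands on C5, which carries no leaving hydrogen. C5 is bonded to C4 on one side and to C7 on the other, so the group sits next to an atom that loses a bond to hydrogen.

The forecaster pictured a delocalized electron system developing in the ring during the elimination. It reasoned that the 2-chlorophenyl group could spread this delocalization over a larger system. It expected the ortho chlorine to twist the aryl ring and limit that effect. The forecaster judged that the ethyl group would offer no such extended conjugation. It concluded that the two barriers would lie close and that the 2-chlorophenyl member would have the lower one.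

The level is ωB97M-V/def2-TZVP//B3LYP-D3(BJ)/def2-SVP in the gas phase and the energies are given in electronic energy, unless something else is named; a barrier is counted from the reactant at its lowest located minimum. On the direction: the blind forecast that the 2-chlorophenyl member would have the lower barrier holds: the barrier in electronic energy above the reactant at its lowest located minimum at ωB97M-V/def2-TZVP//B3LYP-D3(BJ)/def2-SVP in the gas phase for the 2-chlorophenyl member, 53.1 kcal/mol, is lower than that for the ethyl member, 54.8 kcal/mol. The blind forecast of 1.3 kcal/mol for the gap by which the 2-chlorophenyl member would lie below the other, both barriers taken in electronic energy above the reactant at its lowest located minimum at ωB97M-V/def2-TZVP//B3LYP-D3(BJ)/def2-SVP in the gas phase, came out 0.4 kcal/mol too small, which counts as a hit. The barrier in electronic energy above the reactant at its lowest located minimum at ωB97M-V/def2-TZVP//B3LYP-D3(BJ)/def2-SVP in the gas phase of the ethyl member lies 1.7 kcal/mol above that of the 2-chlorophenyl member.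

At each transition state the questions concern the two bonds to hydrogen that break. C4 is the reacting atom bonded to C5, which makes C4-H4 the bond to ask about, and H9-C9 across the oxygen goes with it. The bond orders are of Wiberg's kind, in the IAO basis and the charges are IAO charges, at B3LYP-D3(BJ)/def2-SVP. H9-C9 at the transition state of the ethyl member, 1.51 Å, and C4-H4, 1.51 Å, are about the same. H9-C9 and C4-H4 are about equally far along at the transition state of the ethyl member, and H9-C9 and C4-H4 are about equally far along at the transition state of the 2-chlorophenyl member. Set side by side, the two members are about the same in the H9-H4 distance, the H9-C9 distance, the C4-H4 distance, the charge on H9, the charge on C9, the charge on C4 and the charge on H4, all at the transition state. The transition state is central in both members.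

The step ends at the furan and dihydrogen, and the reaction energy in electronic energy between the separate, relaxed molecules of the two sides at ωB97M-V/def2-TZVP//B3LYP-D3(BJ)/def2-SVP in the gas phase for the ethyl member, 15.3 kcal/mol, is higher than that for the 2-chlorophenyl member, 13.8 kcal/mol. The geometry calculation supplies one further pair of barriers: the barrier in electronic energy above the reactant at its lowest located minimum at B3LYP-D3(BJ)/def2-SVP in the gas phase for the 2-chlorophenyl member, 50.4 kcal/mol, is lower than that for the ethyl member, 51.8 kcal/mol.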